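`[H]/N=[C:5](/C)[C:3](O)(N=C)/[C-:6]=[O+:1]/[H]`

At the saddle point the reacting atoms C3, C5 and C6 form a ring of three atoms, and all the changes of this step happen in or next to that ring. The reactant is `[H]/N=[C:5](/C)[C:3](O)(N=C)/[C-:6]=[O+:1]/[H]`. Its carbon C3 carries four groups: a hydroxyl group, a nitrogen that is doubly bonded to a methylene end, the imine carbon C5 with its methyl group, and the carbon C6. C6 is drawn with a negative formal charge and a double bond to the protonated oxygen O1, which is drawn with the positive one. The product is `[H]/N=[C:5](C)\[C:6]([OH:1])=[C:3](\O)N=C`. In it the imine carbon C5 stands on C6 and is gone from C3. The bond C6-C5 forms and the bond C3-C5 breaks, so the whole imine group moves from one carbon to its neighbour. C6-O1 drops to a single bond, which leaves O1 as a plain hydroxyl oxygen, and C3-C6 rises to a double bond. Both formal charges are gone in the drawn product, and each carbon of the new double bond carries a hydroxyl group.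

The saddle point and the minima on both sides of it were optimised at B3LYP-D3(BJ)/def2-SVP in the gas phase; the two other levels are single points on those geometries. How high is the barrier of this shift, and how much does the number move when the level changes? As to the convention, barriers are counted from the minimum at the reactant end of the path; unless something else is named they are given in electronic energy, in the gas phase, at B3LYP-D3(BJ)/def2-SVP.

The shifts come before the barriers themselves. Set against B3LYP-D3(BJ)/def2-SVP, M06-2X/def2-TZVP//B3LYP-D3(BJ)/def2-SVP raises the barrier, counted from the minimum at the reactant end of the path, by 1.6 kcal/mol, both in electronic energy in the gas phase. Set against B3LYP-D3(BJ)/def2-SVP, ωB97M-V/def2-TZVP//B3LYP-D3(BJ)/def2-SVP raises the barrier, counted from the minimum at the reactant end of the path, by 3.6 kcal/mol, both in electronic energy in the gas phase.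

In the same order of levels, the calculation gives the barriers themselves: the barrier in electronic energy above the minimum at the reactant end of the path in the gas phase, always with the saddle point and the minima on both sides as optimised at B3LYP-D3(BJ)/def2-SVP, comes to 12.1 kcal/mol at B3LYP-D3(BJ)/def2-SVP, 13.7 kcal/mol at M06-2X/def2-TZVP and 15.7 kcal/mol at ωB97M-V/def2-TZVP.

What does the step give back once the imine group has arrived on C6? At the geometry's own level the calculation gives a reaction energy of -54.3 kcal/mol in electronic energy between the minima at the two ends of the path at B3LYP-D3(BJ)/def2-SVP in the gas phase. The next level gives a reaction energy of -48.7 kcal/mol in electronic energy between the minima at the two ends of the path at M06-2X/def2-TZVP//B3LYP-D3(BJ)/def2-SVP in the gas phase. The third calculation gives a reaction energy of -44.9 kcal/mol in electronic energy between the minima at the two ends of the path at ωB97M-V/def2-TZVP//B3LYP-D3(BJ)/def2-SVP in the gas phase.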